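Start with the drawn structures. The three-atom partner `[CH:3]#[N+:7][NH-:2]` is a chain: C3 carries one hydrogen, N7 in the middle carries the formal positive charge, and N2 at the other end carries one hydrogen and the formal negative charge. The alkene `C1CC([CH:1]=[CH2:9])C1` has a plain methylene end, C9, and an inner carbon, C1, which bears a cyclobutyl ring. The product `C1CC([C@@H:1]2[CH:3]=[N:7][NH:2][CH2:9]2)C1` tells how they join. C3-C1 forms and N2-C9 forms, so the substituted alkene carbon ends up next to the carbon end of the chain and the methylene end sits on nitrogen. C1-C9 drops to a single bond, C3-N7 drops from a triple to a double bond, and C1 becomes a stereocentre that still holds the cyclobutyl group. At the transition state the reacting atoms form a ring of five atoms.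

How high is the barrier of this ring closure? And what does that word stand for, once the kind of energy and the starting point of the count are named?

A convention comes before any figure: what follows is electronic energy at ωB97M-V/def2-TZVP on geometries from B3LYP-D3(BJ)/def2-SVP in the gas phase wherever nothing else is named, with each barrier counted from the separated molecules. On that footing the calculation finds an 8.2 kcal/mol barrier in electronic energy above the separated molecules at ωB97M-V/def2-TZVP//B3LYP-D3(BJ)/def2-SVP in the gas phase.

This is the bare electronic value, and the kinds of energy can be walked through from there. Zero-point energy is the vibrational energy that a molecule keeps even in its ground vibrational state. With that term included, the saddle point stands at a 9.5 kcal/mol barrier in electronic energy with zero-point energy above the separated molecules at ωB97M-V/def2-TZVP//B3LYP-D3(BJ)/def2-SVP in the gas phase. The enthalpy version is an 8.8 kcal/mol barrier in enthalpy above the separated molecules at ωB97M-V/def2-TZVP//B3LYP-D3(BJ)/def2-SVP in the gas phase. What happens on going to free energy? The harmonic treatment leads to a 21.1 kcal/mol barrier in free energy (harmonic, 1 atm) above the separated molecules at ωB97M-V/def2-TZVP//B3LYP-D3(BJ)/def2-SVP in the gas phase. Handling the low modes in the other way, the computed value is a 21.4 kcal/mol barrier in free energy (low modes after Grimme, 1 atm) above the separated molecules at ωB97M-V/def2-TZVP//B3LYP-D3(BJ)/def2-SVP in the gas phase. Changing the standard state as well leaves a 19.5 kcal/mol barrier in free energy (low modes after Grimme, 1 M) above the separated molecules at ωB97M-V/def2-TZVP//B3LYP-D3(BJ)/def2-SVP in the gas phase.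

That closes the walk through the kinds of energy. The other thing to name is the starting point of the count. From where else can the same saddle point be counted, and how high does it stand from there? In the bare electronic kind the result is a 12.0 kcal/mol barrier in electronic energy above the complex of the two partners at ωB97M-V/def2-TZVP//B3LYP-D3(BJ)/def2-SVP in the gas phase. For free energy, the same starting point gives a 14.8 kcal/mol barrier in free energy (low modes after Grimme, 1 M) above the complex of the two partners at ωB97M-V/def2-TZVP//B3LYP-D3(BJ)/def2-SVP in the gas phase.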